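What happens to the barrier when a diene adding across an aldehyde carries a bromine on one end?

Start with the drawing: `Br/[CH:5]=[CH:6]/[CH:1]=[CH2:3].Fc1cc(F)cc(C[CH:9]=[O:4])c1>>Fc1cc(F)cc(C[C@@H:9]2[CH2:3][CH:1]=[CH:6][C@@H:5](Br)[O:4]2)c1`. The diene `[CH2:3]=[CH:1]/[CH:6]=[CH:5]/Br` carries the bromine on C5, an atom that gains a bond. The aldehyde `[O:4]=[CH:9]Cc1cc(F)cc(F)c1` has a difluorophenylmethyl group on C9, which gains a bond too. Two bonds form, C3-C9 and C5-O4, and the product ring has six atoms. In that ring C1-C6 rises to a double bond, and C1-C3, C5-C6 and C9-O4 drop to single bonds. The hydrogen member, `[CH2:3]=[CH:1][CH:6]=[CH2:5]`, has a hydrogen in place of the bromine on C5 and differs in nothing else.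

From these structures the forecaster reasoned that the aldehyde would be the electron-poor partner and that the diene's power to donate electrons would govern the reaction. A bromine on the diene was thought to pull electron density away through the bonds and to give back weakly through its lone pairs. The forecaster expected a slightly poorer donor, and it expected the closing of the bond at the bromine-bearing carbon to cost extra. It expected the hydrogen member to have the lower barrier and guessed a size for the gap.

What follows is electronic energy at ωB97M-V/def2-TZVP on geometries from B3LYP-D3(BJ)/def2-SVP in the gas phase, with each barrier counted from the separated molecules, wherever nothing else is named. The members are compared by their exo transition states, and the endo ones are left out. The blind forecast that the hydrogen member would have the lower barrier does not hold: the barrier in electronic energy above the separated molecules at ωB97M-V/def2-TZVP//B3LYP-D3(BJ)/def2-SVP in the gas phase for the bromo member, 23.1 kcal/mol, is lower than that for the hydrogen member, 24.3 kcal/mol. On the size of the difference, the blind forecast of 1.5 kcal/mol for the gap by which the hydrogen member would lie below the other, both barriers taken in electronic energy above the separated molecules at ωB97M-V/def2-TZVP//B3LYP-D3(BJ)/def2-SVP in the gas phase, came out 2.7 kcal/mol too large. Set side by side, the barrier in electronic energy above the separated molecules at ωB97M-V/def2-TZVP//B3LYP-D3(BJ)/def2-SVP in the gas phase of the bromo member lies 1.2 kcal/mol below that of the hydrogen member.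

Now look at the two transition states. By bond order is meant the Wiberg bond order in the IAO basis, by charge the IAO charge, at B3LYP-D3(BJ)/def2-SVP. The bromine stands on C5. The bond to ask about next is C5-O4. The share of its change in bond order that C5-O4 has made at the transition state of the hydrogen member, 36%, is larger than that at the transition state of the bromo member, 30%. The atom that carries the bromine also has a charge to compare: the charge on C5 at the transition state of the bromo member, -0.07 e, is more positive than that at the transition state of the hydrogen member, -0.12 e.

Then comes the other new bond, C3-C9, at the opposite end of the diene from the bromine. The two members are about the same in the share of its change in bond order that C3-C9 has made, the charge on C3, the charge on C9 and the charge on O4, all at the transition state. C3-C9 is further along than C5-O4 at the transition state of the bromo member. As for the place of the saddle point on the path, the transition state is central in both members.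

At the end of the path stand the two products, `Fc1cc(F)cc(C[C@@H]2CC=C[C@@H](Br)O2)c1` and `Fc1cc(F)cc(C[C@@H]2CC=CCO2)c1`. The reaction energy in electronic energy between the separate, relaxed molecules of the two sides at ωB97M-V/def2-TZVP//B3LYP-D3(BJ)/def2-SVP in the gas phase for the hydrogen member, -29.2 kcal/mol, is higher than that for the bromo member, -35.0 kcal/mol.

As a last look at the barriers, the barrier in electronic energy above the separated molecules at B3LYP-D3(BJ)/def2-SVP in the gas phase for the hydrogen member, 18.4 kcal/mol, and that for the bromo member, 17.4 kcal/mol, are about the same.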